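`COC(=O)[C:2]1=[C:6](c2ccccc2)[CH2:9][S:7](=O)(=O)[CH2:3]1>>COC(=O)[C:2]([C:6](c1ccccc1)=[CH2:9])=[CH2:3].O=[S:7]=O`

`O=[S:7]1(=O)[CH2:9][C:6](c2ccccc2)=[C:2](c2ncco2)[CH2:3]1>>O=[S:7]=O.c1ccc([C:6](=[CH2:9])[C:2](c2ncco2)=[CH2:3])cc1`

Read from left to right, both reactions drawn here are of one class: each is a cheletropic loss of sulfur dioxide from a 3-sulfolene to a diene.

What stays the same in both the methoxycarbonyl member and the oxazol-2-yl member is the five-membered ring of the reactant: S7 carries two oxygen atoms and stands between the methylene carbons C3 and C9, C3 is joined to C2, C9 is joined to C6, and C2 and C6 share the ring's double bond. A phenyl group sits on C6 in each reactant. The bond changes are also common to the two reactions. C9-S7 breaks and C3-S7 breaks, which frees S7 from the ring with its two oxygen atoms. C9-C6 rises to a double bond, C2-C3 rises to a double bond, and C6-C2 drops to a single bond.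

The one group that is changed stands on C2. In the methoxycarbonyl member, C2 carries a methyl ester group, attached through its carbonyl carbon. In the oxazol-2-yl member, C2 carries an oxazole ring, attached through the ring carbon that lies between the ring's oxygen and nitrogen. C2 is itself a reacting atom: its bonds to C3 and C6 change order, and it lies next to C3, the carbon of the C3-S7 bond. Each reaction gives sulfur dioxide and an open-chain diene, in which the methylene ends C3 and C9 are joined by double bonds to C2 and C6. The diene keeps the phenyl group on C6 and its member's group on C2.

Both media use one set of geometries, optimised in the gas phase; two barriers that lie 1.0 kcal/mol or less apart count as too close to call; all barriers here are electronic energies from one level, B3LYP-D3(BJ)/def2-SVP; either member's barrier starts from the reactant at its lowest located minimum.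

The barriers in the gas phase are 19.9 kcal/mol for the methoxycarbonyl member and 21.0 kcal/mol for the oxazol-2-yl member; between the two lies a gap of 1.1 kcal/mol, the methoxycarbonyl member being the lower.

The methoxycarbonyl member comes to a barrier of 21.1 kcal/mol in a conductor-like polarizable continuum model of toluene, the oxazol-2-yl member to one of 22.3 kcal/mol; the gap is 1.2 kcal/mol, and the lower barrier is the methoxycarbonyl member's.

Set against the gas phase, the conductor-like model of toluene moves the methoxycarbonyl member's barrier by +1.2 kcal/mol and the oxazol-2-yl member's by +1.3 kcal/mol: the gap (the oxazol-2-yl member's barrier less the methoxycarbonyl member's) goes from +1.1 kcal/mol to +1.2 kcal/mol and so moves by 0.1 kcal/mol.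

With 397 pairs of 293 reactions of this class counted, a barrier's move has a median size of 0.6 kcal/mol, a gap's move one of 0.4 kcal/mol, and eight of ten gaps move by no more than 0.8 kcal/mol; the order that is called in the gas phase, in 225 pairs, stands in the conductor-like model of toluene in 197, is turned round in none and is too close to call in 28; this pair is one of those counted.

Where a further pair of the class comes in, the gap in the conductor-like model of toluene is estimated as the gap in the gas phase, plus or minus 0.8 kcal/mol in eight cases of ten; against a gap's 0.4 kcal/mol, a barrier's own median move is 0.6 kcal/mol: more, but not twice as much; none of these numbers says how accurate the continuum model is.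

Here the gap moves by 0.1 kcal/mol, which is within the allowance of 0.8 kcal/mol; the pair's order holds: the methoxycarbonyl member has the lower barrier in the gas phase and in the conductor-like model of toluene.

How often such an estimate holds was counted on some computed cases of the class; for further cases it may hold less often.

The gas-phase barriers are better taken from ωB97M-V/def2-TZVP, which on the same geometries gives 33.3 kcal/mol for the methoxycarbonyl member and 36.4 kcal/mol for the oxazol-2-yl member.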